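Two bonds have to be made in `C[C:3]#[N+:7][CH2-:8].C[C:6](C(F)F)=[CH2:5]>>C[C:3]1=[N:7][CH2:8][CH2:5][C@@:6]1(C)C(F)F`: C3-C6 and C8-C5, and none has to be broken outright. Trust only what the drawing shows for now. In `C[C:3]#[N+:7][CH2-:8]`, C3 bears a methyl group and is joined to N7 by a triple bond; N7 carries the positive charge and C8 the negative charge. In `C[C:6](C(F)F)=[CH2:5]`, C6 bears a methyl group and a difluoromethyl group, and C5 is a methylene end joined to it by a double bond. C6-C5 drops to a single bond, and C3-N7 drops to a double bond. The drawing pairs C3 with the substituted carbon C6, and C8 with the methylene end C5. In `C[C:3]1=[N:7][CH2:8][CH2:5][C@@:6]1(C)C(F)F`, check the ring by walking it: C3, N7, C8, C5, C6, and back to C3. C3, N7 and C8 come from one partner, C5 and C6 from the other. The methyl group on C3 stays on C3, and the difluoromethyl group stays on C6. C8 is bonded to N7 and C5 in the product, and C6 has four carbon neighbours: C3, C5, the methyl carbon and the difluoromethyl carbon. The product holds a five-membered ring and no formal charge.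

The step drawn here, read from left to right, is a 1,3-dipolar cycloaddition of a nitrile ylide to an alkene.

A drawing carries no energies and no distances along the way, and a sceptic wants both, each with its terms stated. Energies are given in electronic energy at B3LYP-D3(BJ)/def2-SVP in the gas phase and a barrier is counted from the complex of the two partners, unless something else is named. Likewise, bond orders are Wiberg bond orders in the IAO basis.

Now look at the two pairs of atoms that must meet, C3 with C6 and C8 with C5. How far apart are they on the way up? 24% into the stretch of the path in which the bonds change, the electronic energy at B3LYP-D3(BJ)/def2-SVP in the gas phase stands at 5.2 kcal/mol above the complex of the two partners; C3-C6 is 2.62 Å long (bond order 0.10), C8-C5 is 2.75 Å long (0.12).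

Where does the transition state lie? The transition state comes at 39% of the stretch of the path in which the bonds change. And how high does it stand? The calculation gives a 6.4 kcal/mol barrier at B3LYP-D3(BJ)/def2-SVP in the gas phase, in electronic energy, above the complex of the two partners. Beside it stands a 7.9 kcal/mol barrier at ωB97M-V/def2-TZVP//B3LYP-D3(BJ)/def2-SVP in the gas phase, in electronic energy, above the complex of the two partners. How much of their change have C3-C6 and C8-C5 made at that saddle point? The two forming bonds have made 22% of their change in bond order at the transition state, on average: by that measure (under 40% early, over 60% late) it is early; where it lies on the way, in per cent of the stretch, is another measure. The path has a single stage.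

Past that saddle point, look at the same atoms again. How close have C3 and C6 come, and C8 and C5? 75% into the stretch of the path in which the bonds change, the electronic energy at B3LYP-D3(BJ)/def2-SVP in the gas phase stands at 18.3 kcal/mol below the complex of the two partners; C3-C6 is 2.07 Å long (bond order 0.66), C8-C5 is 1.93 Å long (0.81). From the point at 75% of that stretch the energy has 48.1 kcal/mol yet to fall to the minimum at the product end of the path. The whole step carries a -66.4 kcal/mol reaction energy at B3LYP-D3(BJ)/def2-SVP in the gas phase, in electronic energy, between the minima at the two ends of the path. With the geometries unchanged, a better level, ωB97M-V/def2-TZVP, gives this step a reaction energy of -74.1 kcal/mol.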